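`CC(C)[C@@:2]1(F)[CH:7]=[CH:3][C:4]1=O`

A fluorine atom and an isopropyl group both sit on C2, and C2 is bonded on one side to the carbonyl carbon C4 and on the other to C7. C7 and C3 carry one hydrogen each and are joined by a double bond, and C3 is bonded to C4. The ring has four members. C2 is a stereocentre in the reactant.

The step as drawn is `CC(C)[C@@:2]1(F)[CH:7]=[CH:3][C:4]1=O>>CC(C)/[C:2](F)=[CH:7]/[CH:3]=[C:4]=O`. The step drawn here, read from left to right, is an electrocyclic ring opening of a cyclobutenone to a vinylketene.

The drawing lists one bond that breaks and none that forms. The C4-C2 bond breaks, C4-C3 rises to a double bond, C7-C2 rises to a double bond, and C3-C7 drops to a single bond. The oxygen stays on C4, which is now the ketene carbon. The fluorine atom and the isopropyl group stay on C2, which is now an alkene carbon at the end of an open chain.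

From these structures alone a forecaster formed a view of the step. The forecaster reasoned that formation of the ketene should make the opening comparatively easy. It reasoned that the carbonyl carbon should stabilise the developing ketene fragment. One would expect the lone pairs of fluorine to donate into the developing pi system. The forecaster argued that fluorine should rotate outward and that this motion would lower the barrier, but it mistook the direction in this step: the drawn product has fluorine cis to the ketene group, so fluorine rotates inward. The isopropyl group was thought to favour the opening further at a quaternary carbon. The forecaster expected the barrier to lie somewhat below that of the parent cyclobutenone.

The forecaster judged that the transition state should come with C4-C2 stretched and the ketene still incomplete, which would make it central. It concluded that bond breaking and the shift of the pi bonds should run together, so the path would pass through its single transition state in one stage.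

Two conventions govern everything that comes next. Unless something else is named, an energy here is an electronic energy at B3LYP-D3(BJ)/def2-SVP in the gas phase, and a barrier is counted from the minimum at the reactant end of the path. The bond orders are of Wiberg's kind, in the IAO basis.

This discussion follows one path, and the distance to look at along it is C4-C2, the ring bond that breaks. 5% into the stretch of the path in which the bonds change, the electronic energy at B3LYP-D3(BJ)/def2-SVP in the gas phase stands at 11.4 kcal/mol above the minimum at the reactant end of the path; C4-C2 is 1.70 Å long (bond order 0.82).

Where does the summit of the path lie? The transition state comes at 60% of the stretch of the path in which the bonds change.

How high does that summit stand? The calculation arrives at a barrier in electronic energy above the minimum at the reactant end of the path at B3LYP-D3(BJ)/def2-SVP in the gas phase that comes to 33.9 kcal/mol. Beside it stands a barrier in electronic energy above the minimum at the reactant end of the path at ωB97M-V/def2-TZVP//B3LYP-D3(BJ)/def2-SVP in the gas phase that comes to 37.6 kcal/mol. The blind forecast of 26.0 kcal/mol for the barrier in electronic energy above the minimum at the reactant end of the path at B3LYP-D3(BJ)/def2-SVP in the gas phase came out 7.9 kcal/mol too low.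

How far along the stretch does the break of the ring bond reach its midpoint? C4-C2 is half changed at 54% of the stretch of the path in which the bonds change. On the position of the saddle point: the blind forecast that the transition state would be central holds: judged by how far the bond changes have come, the transition state is central. The forecast that the path would run in one stage holds: along the path the bonds change in one stage.

Beyond the summit, the same pair of atoms is the one to look at again. 75% into the stretch of the path in which the bonds change, the electronic energy at B3LYP-D3(BJ)/def2-SVP in the gas phase stands at 30.9 kcal/mol above the minimum at the reactant end of the path; C4-C2 is 2.23 Å long (bond order 0.24). At 75% of that stretch the path is not yet at its end: the energy there lies 39.6 kcal/mol above the minimum at the product end of the path. The calculation finds a reaction energy of -8.7 kcal/mol in electronic energy between the minima at the two ends of the path at B3LYP-D3(BJ)/def2-SVP in the gas phase.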